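The forecaster could see the structures, the bonds that change, the level and the medium. It could see no number from the calculation. The step as drawn runs `COC(=O)[C:5]1=[C:7](c2cc(F)cc(F)c2)[CH2:9][C:8](=[O:2])[CH2:3]1>>COC(=O)[C:5]([C:7](c1cc(F)cc(F)c1)=[CH2:9])=[CH2:3].[C-:8]#[O+:2]`. As drawn, from left to right, this step is a cheletropic loss of carbon monoxide from a cyclic ketone to a diene.

What does the drawing hold? The ring has five atoms. C5 and C7 share the ring double bond, C5 bears the ester group and C7 bears the difluorophenyl group. C8 is the carbonyl carbon, bonded to O2 and to the two methylene carbons C9 and C3. Two bonds break, C9-C8 and C3-C8. C9-C7 rises to a double bond, C5-C3 rises to a double bond, C8-O2 rises to a triple bond, and C7-C5 drops to a single bond. C8 leaves with O2 as carbon monoxide.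

How high should the barrier be? The forecaster reasoned that two strong sigma bonds must break with only partial compensation from the new pi bonds. It expected the ester and aryl groups to trim the barrier, since both would conjugate with the product diene.

How long should the two breaking bonds be at the saddle point? The forecaster expected both to be stretched beyond a normal single bond and still short of severed. It pictured the ester as an acceptor next to C3. It expected the two bonds to stretch unequally, with C3-C8 the shorter and C9-C8 the longer.

Where on the path should the saddle point lie? The forecaster judged the step close to thermoneutral electronically, so it expected a transition state near the middle of the path.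

How long are the two bonds in the calculation? The optimised ring has C9-C8 at 1.53 Å at the reactant end of the path and C3-C8 at 1.53 Å. The aryl side of the ring then shows C9-C8 at 2.19 Å at the transition state. The forecast of 2.32 Å for C9-C8 was 0.13 Å too long, which counts as a hit. The ester side shows C3-C8 at 2.09 Å. The forecast of 2.20 Å for C3-C8 was 0.11 Å too long, which counts as a hit. Side by side, C3-C8 at the transition state, 2.09 Å, is shorter than C9-C8, 2.19 Å.

How far has the bonding changed at the saddle point? Here by bond order is meant the Wiberg bond order in the IAO basis, by charge the IAO charge, at B3LYP-D3(BJ)/def2-SVP. The two bonds to C8 stand at a bond order of 0.36 for C9-C8 at the transition state and a bond order of 0.43 for C3-C8. Around them the carbon framework shows a bond order of 1.44 for C9-C7, a bond order of 1.38 for C5-C3 and a bond order of 1.32 for C7-C5. The departing carbonyl group has a bond order of 2.28 for C8-O2. In terms of progress, C9-C8 has covered 63% of the way to its product bond order, and C3-C8 has covered 56% of the way to its product bond order. The two breaking bonds have made 60% of their change in bond order on average. The path runs in one stage. The blind forecast that the transition state would be central holds: the saddle point is central.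

What do the atoms at the breaking bonds carry? The calculation has C8 with a charge of 0.39 e at the reactant end of the path and C8 with a charge of 0.22 e at the transition state. The methylene carbons appear as C9 with a charge of -0.30 e at the reactant end of the path and C9 with a charge of -0.27 e at the transition state, and as C3 with a charge of -0.30 e at the reactant end of the path and C3 with a charge of -0.24 e at the transition state.

What does the step cost? From here on, what follows is electronic energy at ωB97M-V/def2-TZVP on geometries from B3LYP-D3(BJ)/def2-SVP in the gas phase wherever nothing else is named, with each barrier counted from the reactant at its lowest located minimum. Between the two sides of the equation lies a 24.8 kcal/mol reaction energy in electronic energy between the separate, relaxed molecules of the two sides at ωB97M-V/def2-TZVP//B3LYP-D3(BJ)/def2-SVP in the gas phase. At this level, the step lies further uphill than the forecaster's guess of close to thermoneutral. The climb itself comes out as a barrier of 54.6 kcal/mol in electronic energy above the reactant at its lowest located minimum at ωB97M-V/def2-TZVP//B3LYP-D3(BJ)/def2-SVP in the gas phase. The blind forecast of 42.0 kcal/mol for the barrier in electronic energy above the reactant at its lowest located minimum at ωB97M-V/def2-TZVP//B3LYP-D3(BJ)/def2-SVP in the gas phase was 12.6 kcal/mol too low.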